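`N[C:7](=[O:9])[N:5](O)[C:8](=O)O`

Notes to self on the acyl shift. Two bonds carry it: C8-O9 forms and N5-C8 breaks. The whole step is `N[C:7](=[O:9])[N:5](O)[C:8](=O)O>>N/[C:7]([O:9][C:8](=O)O)=[N:5]\O`.

Reading the reactant `N[C:7](=[O:9])[N:5](O)[C:8](=O)O`: N5 bears a hydroxy group and sits between two carbonyl carbons, C7 and C8. C7 carries an amino group and the carbonyl oxygen O9. C8 is the carbon of the carboxylic acid group. In the product `N/[C:7]([O:9][C:8](=O)O)=[N:5]\O` that acid group hangs on O9, and N5 keeps its hydroxy group. The drawing changes around C7 as well. N5-C7 rises to a double bond. C7-O9 drops to a single bond. So C8 walks from N5 across to O9, with C7 as the atom that links the two ends.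

Count the reacting atoms: N5, C7, O9, C8. At the saddle point these form a ring of four atoms.

Bookkeeping for later: the saddle point and the minima on both sides of it were optimised at B3LYP-D3(BJ)/def2-SVP in the gas phase. Every other level below is a single point on those same structures.

Questions I want answered. How high is the climb for moving C8 through that four-atom ring? Where does the product end lie against the reactant end? How much does each answer move when the level changes?

Convention for the energies: what follows is electronic energy at B3LYP-D3(BJ)/def2-SVP in the gas phase wherever nothing else is named, with each barrier counted from the minimum at the reactant end of the path.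

Starting with the geometry's own level, the calculation gives a barrier of 43.4 kcal/mol in electronic energy above the minimum at the reactant end of the path at B3LYP-D3(BJ)/def2-SVP in the gas phase. For the product side the calculation gives a reaction energy of 17.3 kcal/mol in electronic energy between the minima at the two ends of the path at B3LYP-D3(BJ)/def2-SVP in the gas phase.

Next, the same functional and basis set with the dispersion term taken off. The calculation then gives a barrier of 42.8 kcal/mol in electronic energy above the minimum at the reactant end of the path at B3LYP/def2-SVP//B3LYP-D3(BJ)/def2-SVP in the gas phase. On the size of that change, at B3LYP-D3(BJ)/def2-SVP, in electronic energy, the D3(BJ) dispersion term moves the barrier, counted from the minimum at the reactant end of the path, by 0.6 kcal/mol, which counts as about the same. The reaction energy goes along as a reaction energy of 16.8 kcal/mol in electronic energy between the minima at the two ends of the path at B3LYP/def2-SVP//B3LYP-D3(BJ)/def2-SVP in the gas phase.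

Two levels remain. Here the calculation gives a barrier of 42.5 kcal/mol in electronic energy above the minimum at the reactant end of the path at M06-2X/def2-TZVP//B3LYP-D3(BJ)/def2-SVP in the gas phase. For the comparison, set against B3LYP-D3(BJ)/def2-SVP, M06-2X/def2-TZVP//B3LYP-D3(BJ)/def2-SVP moves the barrier, counted from the minimum at the reactant end of the path, by 0.9 kcal/mol, which counts as about the same, both in electronic energy in the gas phase. The product end comes out with a reaction energy of 13.2 kcal/mol in electronic energy between the minima at the two ends of the path at M06-2X/def2-TZVP//B3LYP-D3(BJ)/def2-SVP in the gas phase.

For the remaining level the calculation gives a barrier of 40.5 kcal/mol in electronic energy above the minimum at the reactant end of the path at ωB97M-V/def2-TZVP//B3LYP-D3(BJ)/def2-SVP in the gas phase. The reaction energy there is given as a reaction energy of 13.7 kcal/mol in electronic energy between the minima at the two ends of the path at ωB97M-V/def2-TZVP//B3LYP-D3(BJ)/def2-SVP in the gas phase. As for the barrier's shift, set against B3LYP-D3(BJ)/def2-SVP, ωB97M-V/def2-TZVP//B3LYP-D3(BJ)/def2-SVP lowers the barrier, counted from the minimum at the reactant end of the path, by 2.8 kcal/mol, both in electronic energy in the gas phase.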